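`O=c1o[cH:4][cH:8][c:9](-c2ccccc2)[cH:7]1.[CH:3]#[CH:1]>>O=C1O[C@@H:4]2[CH:8]=[C:9](c3ccccc3)[C@H:7]1[CH:3]=[CH:1]2`

`O=c1o[cH:4][cH:8][c:9](C(F)(F)F)[cH:7]1.[CH:3]#[CH:1]>>O=C1O[C@@H:4]2[CH:8]=[C:9](C(F)(F)F)[C@H:7]1[CH:3]=[CH:1]2`

Read from left to right, both reactions drawn here are of one class: each is a Diels-Alder reaction of a 2-pyrone with an alkyne.

What stays the same in both reactions is the alkyne partner and the ring skeleton. The alkyne is acetylene, with carbons C3 and C1. The other molecule is a pyrone: a six-membered ring that holds one oxygen and a carbonyl carbon, which makes it a cyclic ester. In the phenyl member and the trifluoromethyl member alike, the other four ring carbons make up the diene, running C4, C8, C9, C7. C4 is bonded to the ring oxygen and C7 to the carbonyl carbon, and these two are the ends of the diene.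

Two bonds form: C7-C3 and C4-C1. The two alkyne carbons thus span the ends of the diene. None of the drawn bonds breaks. Within the diene, C7-C9 and C8-C4 each drop to a single bond, and C9-C8 rises to a double bond. C3-C1, a triple bond in the alkyne, is a double bond in the product.

The one group that changes sits on C9: a phenyl ring in the phenyl member, a trifluoromethyl group in the trifluoromethyl member. C9 forms no new bond to the alkyne. It is an inner carbon of the diene, directly bonded to C7, which does form one.

Each product is a bridged bicyclic lactone. C4 and C7 are the bridgeheads, joined by three bridges: the ester unit, C8 and C9 with their double bond, and C3 and C1 with theirs.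

Which barrier is the lower is said only for gaps over 1.0 kcal/mol; either member's barrier starts from the separated molecules; the kind of energy and the level stay the same throughout: electronic energy, at B3LYP-D3(BJ)/def2-SVP; the energies in both media rest on the geometries optimised in the gas phase.

The phenyl member's barrier stands at 18.9 kcal/mol and the trifluoromethyl member's at 17.7 kcal/mol in the gas phase; between the two lies a gap of 1.2 kcal/mol, the trifluoromethyl member being the lower.

In a conductor-like polarizable continuum model of toluene one finds a barrier of 19.4 kcal/mol for the phenyl member and of 18.0 kcal/mol for the trifluoromethyl member: the trifluoromethyl member has the lower barrier, by 1.4 kcal/mol.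

The change from the gas phase to the conductor-like model of toluene moves the phenyl member's barrier by +0.5 kcal/mol and the trifluoromethyl member's by +0.3 kcal/mol: the gap (the trifluoromethyl member's barrier less the phenyl member's) goes from -1.2 kcal/mol to -1.4 kcal/mol and so moves by 0.2 kcal/mol.

With 533 pairs of 315 reactions of this class counted, barriers move by 0.7 kcal/mol in the median, gaps by 0.2 kcal/mol, each taken without its sign; in eight of ten pairs the gap moves by 0.5 kcal/mol at most; of the 344 pairs whose gap is called in the gas phase, the order in the conductor-like model of toluene is the same in 320, the reverse in none and too close to call in 24; this pair is one of those counted.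

If a further pair of this class is in question, the gap in the gas phase stands for the gap in the conductor-like model of toluene, give or take 0.5 kcal/mol in eight cases of ten; a barrier by itself moves by 0.7 kcal/mol in the median, at least twice as far as a gap (0.2 kcal/mol); how true the continuum model is lies outside these numbers.

Here the gap moves by 0.2 kcal/mol, which is within the allowance of 0.5 kcal/mol; the order of the two holds, with the trifluoromethyl member the lower in the gas phase as in the conductor-like model of toluene.

How often such an estimate holds was counted on some computed cases of the class; for further cases it may hold less often.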